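Student: When somebody quotes "the barrier" for this step, which number do they mean?

Tutor: Start from the structures: `N#C/[CH:1]=[CH:7]\[CH:9]=[CH2:2].CCOC(=O)[C:8]#[CH:4]>>CCOC(=O)[C:8]1=[CH:4][C@@H:1](C#N)[CH:7]=[CH:9][CH2:2]1`. In the chain C1, C7, C9, C2, the atom C1 at one end carries the cyano group, and C2 at the other is a methylene end. In the alkyne, C8 carries the ester group and C4 carries a hydrogen. Two bonds form: C2-C8 and C1-C4. C9-C7 rises to a double bond. C2-C9 drops to a single bond. C7-C1 drops to a single bond. C8-C4 is drawn triple on the left and double on the right. At the transition state the reacting atoms form a ring of six atoms.

What is open can be put as questions. How high does this saddle point stand? Does that height change with the kind of energy? From where is it counted?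

As drawn, from left to right, this step is a Diels-Alder reaction with an alkyne as the dienophile. Turning an acyl group about its bond to the alkyne carbon can give more than one saddle point, and only one of them is given here, so its barrier is not shown to be the lowest; in a check of twelve reactions of ester and ketone alkynes (b3lyp-d3bj with def2-svp, three starts each, one group turned) two or three were found, the next about as high as the lowest on ten.

To begin, what follows is electronic energy at ωB97M-V/def2-TZVP on geometries from B3LYP-D3(BJ)/def2-SVP in the gas phase, with each barrier counted from the separated molecules, wherever nothing else is named. The calculation gives the saddle point a 22.3 kcal/mol barrier in electronic energy above the separated molecules at ωB97M-V/def2-TZVP//B3LYP-D3(BJ)/def2-SVP in the gas phase.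

Now go from one kind of energy to the next. The zero-point correction brings a 23.3 kcal/mol barrier in electronic energy with zero-point energy above the separated molecules at ωB97M-V/def2-TZVP//B3LYP-D3(BJ)/def2-SVP in the gas phase.

The enthalpy of activation is the difference in enthalpy between the saddle point and the point from which the count starts. For this step it comes to a 22.8 kcal/mol barrier in enthalpy above the separated molecules at ωB97M-V/def2-TZVP//B3LYP-D3(BJ)/def2-SVP in the gas phase.

Turning to free energy, the same saddle point has a 36.0 kcal/mol barrier in free energy (harmonic, 1 atm) above the separated molecules at ωB97M-V/def2-TZVP//B3LYP-D3(BJ)/def2-SVP in the gas phase. The treatment of low modes is the next thing to vary, and it brings a 37.0 kcal/mol barrier in free energy (low modes after Grimme, 1 atm) above the separated molecules at ωB97M-V/def2-TZVP//B3LYP-D3(BJ)/def2-SVP in the gas phase.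

The standard state is the last thing to vary: the harmonic treatment comes to a 34.2 kcal/mol barrier in free energy (harmonic, 1 M) above the separated molecules at ωB97M-V/def2-TZVP//B3LYP-D3(BJ)/def2-SVP in the gas phase, and the treatment after Grimme comes to a 35.1 kcal/mol barrier in free energy (low modes after Grimme, 1 M) above the separated molecules at ωB97M-V/def2-TZVP//B3LYP-D3(BJ)/def2-SVP in the gas phase.

So far each count has started from the separated molecules. The two partners also form a complex, and that minimum is a second starting point. Counted from there, the saddle point has a 24.5 kcal/mol barrier in electronic energy above the complex of the two partners at ωB97M-V/def2-TZVP//B3LYP-D3(BJ)/def2-SVP in the gas phase. The free energy from that complex comes to a 27.5 kcal/mol barrier in free energy (harmonic, 1 atm) above the complex of the two partners at ωB97M-V/def2-TZVP//B3LYP-D3(BJ)/def2-SVP in the gas phase.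

Counted from the complex of the two partners the barrier in electronic energy at B3LYP-D3(BJ)/def2-SVP in the gas phase is 3.8 kcal/mol higher than counted from the separated molecules. The depth of the complex is no sharp number here: in a double-zeta basis close partners borrow each other's basis functions, and that lowers both the complex and the transition state by a few kcal/mol against the separated molecules.

Where does the step lead?

The path has a reaction energy that comes to -62.3 kcal/mol in electronic energy between the minima at the two ends of the path at B3LYP-D3(BJ)/def2-SVP in the gas phase.

The step shows a reaction energy that comes to -63.4 kcal/mol in electronic energy between the minima at the two ends of the path at ωB97M-V/def2-TZVP//B3LYP-D3(BJ)/def2-SVP in the gas phase.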